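`CC(C)(C)[C:6]1=[CH:8][O:1][C:2]1(C)C>>CC(C)(C)[C:6]([CH:8]=[O:1])=[C:2](C)C`

`CCC(=O)[C:6]1=[CH:8][O:1][C:2]1(C)C>>CCC(=O)[C:6]([CH:8]=[O:1])=[C:2](C)C`

Taken from left to right as drawn, the one reaction is a four-electron ring opening of a 2H-oxete and so is the other.

Same in both reactions: the left-hand side is a four-membered ring of O1, C2, C6 and C8, with a double bond between C6 and C8, two methyl groups on C2 and a hydrogen on C8. The right-hand side is an open chain: an aldehyde group, C8 with O1, stands on C6, and C6 is doubly bonded to C2.

Bond changes, told once for the tert-butyl member and the propanoyl member: O1-C2 breaks, and the ring is gone. O1-C8 rises to a double bond. C6-C2 rises to a double bond. C8-C6 drops to a single bond.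

What differs is one group, and it stands on C6. In the tert-butyl member it is a tert-butyl group, bonded to C6 through its quaternary carbon; in the propanoyl member it is a propanoyl group, bonded to C6 through its carbonyl carbon. C6 is itself one of the atoms whose bonds change, being part of both C8-C6 and C6-C2. On the left-hand side the group is on a ring carbon, two bonds from O1. On the right-hand side it is on the same atom, now the one carrying the aldehyde group and the double bond to C2.

Both reaction energies are defined alike: the difference between the reactant and the product, each at its lowest located minimum, with the left-hand side subtracted; reaction energies are ranked with their signs, the more negative being the lower, and not ranked at 1.0 kcal/mol or less apart; the structures of reactants and products were optimised once, at B3LYP-D3(BJ)/def2-SVP, and both levels use them; what is compared throughout is the electronic reaction energy in the gas phase.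

Taken at B3LYP-D3(BJ)/def2-SVP, the reaction energy is -13.3 kcal/mol in the tert-butyl member's case and -16.0 kcal/mol in the propanoyl member's; the two differ by 2.7 kcal/mol, with the propanoyl member the lower.

The tert-butyl member has a reaction energy of -14.0 kcal/mol at B3LYP-D3(BJ)/def2-TZVP, the propanoyl member one of -16.6 kcal/mol, so that the propanoyl member lies 2.6 kcal/mol lower.

Subtracting the tert-butyl member's reaction energy from the propanoyl member's gives the energy of a formal exchange: the propanoyl member's reaction forwards, the tert-butyl member's backwards.

Putting B3LYP-D3(BJ)/def2-TZVP in place of B3LYP-D3(BJ)/def2-SVP shifts the tert-butyl member's reaction energy by -0.7 kcal/mol and the propanoyl member's by -0.6 kcal/mol; the difference reads -2.7 kcal/mol at B3LYP-D3(BJ)/def2-SVP and -2.6 kcal/mol at B3LYP-D3(BJ)/def2-TZVP and so changes by 0.1 kcal/mol.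

In this class, where 368 pairs of 264 reactions are counted, by size, reaction energies shift by 0.9 kcal/mol in the median and differences change by 0.6 kcal/mol; eight in ten differences change by no more than 1.2 kcal/mol; a lower member can be named at B3LYP-D3(BJ)/def2-SVP in 303 pairs: at B3LYP-D3(BJ)/def2-TZVP the same member is lower in 286, the other in none, and the call is too close in 17; that count includes this pair.

Given a further pair from this class, estimate the difference at B3LYP-D3(BJ)/def2-TZVP by the one at B3LYP-D3(BJ)/def2-SVP; eight times out of ten the two lie within 1.2 kcal/mol; the lower member stays the lower in 286 of 303 pairs that can be ranked; for a single reaction energy the median shift is 0.9 kcal/mol, above the difference's 0.6 kcal/mol yet under two times that; agreement between the two settings is counted; the accuracy of either level is a separate matter.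

Held against that rule, this pair's difference changes by 0.1 kcal/mol, within the rule's 1.2 kcal/mol; the propanoyl member stays the lower member, at B3LYP-D3(BJ)/def2-SVP and at B3LYP-D3(BJ)/def2-TZVP.

How often such an estimate holds was counted on some computed cases of the class; for further cases it may hold less often.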